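`C[CH2:9][OH:8].N#Cc1cccc([C:6](C(F)(F)F)=[O:5])c1`

Notes to self, one step. C9 carries a methyl group, two hydrogens (one of them H9) and the oxygen O8, and O8 carries H8. C6 is double-bonded to O5 and also carries a trifluoromethyl group and a benzene ring, and that ring has a cyano group in the meta position. The step as drawn: `C[CH2:9][OH:8].N#Cc1cccc([C:6](C(F)(F)F)=[O:5])c1>>C[CH:9]=[O:8].N#Cc1cccc([C@H:6](C(F)(F)F)[OH:5])c1`. H9-C6 and H8-O5 form, while H9-C9 and O8-H8 break. C9-O8 rises to a double bond and C6-O5 drops to a single bond. The step drawn here, read from left to right, is an uncatalysed transfer of two hydrogens from an alcohol to a carbonyl group.

The forecaster reasoned that the trifluoromethyl and cyano groups would pull electron density from C6 and make it eager to take H9. It reasoned that this should lower the barrier against an ordinary aryl ketone. The forecaster argued that stretching H9-C9 with no catalyst should still cost energy. The forecaster guessed a figure for the barrier from that balance. The forecaster expected a single passage over one barrier. It reasoned that the hydride motion would be the hard part. It thought that O5 should be a reasonable acceptor for H8 once C6 began to pyramidalize. The forecaster reasoned that H9-C9 would change before the bonds to H8 and that H8 would finish its move only as negative charge built on O5. It judged that the transition state would be central.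

Convention for what follows: unless something else is named, an energy here is an electronic energy at B3LYP-D3(BJ)/def2-SVP in the gas phase and a barrier is counted from the complex of the two partners. The bond orders are of Wiberg's kind, in the IAO basis and the charges are IAO charges.

Take H9 and H8 and their four bonds: once 5% of the stretch of the path in which the bonds change lies behind, the electronic energy at B3LYP-D3(BJ)/def2-SVP in the gas phase has come to 10.6 kcal/mol above the complex of the two partners; H9-C6 measures 1.89 Å (bond order 0.06), H8-O5 measures 1.72 Å (0.08), H9-C9 measures 1.11 Å (0.87), O8-H8 measures 0.97 Å (0.79).

Where does the transition state lie? 55% of the stretch of the path in which the bonds change lies before the transition state. The same four bonds there: once 55% of the stretch of the path in which the bonds change lies behind, the electronic energy at B3LYP-D3(BJ)/def2-SVP in the gas phase has come to 27.1 kcal/mol above the complex of the two partners; H9-C6 measures 1.33 Å (bond order 0.47), H8-O5 measures 1.24 Å (0.39), H9-C9 measures 1.36 Å (0.44), O8-H8 measures 1.15 Å (0.49). The blind forecast that the transition state would be central holds: at the transition state the four forming and breaking bonds stand, on average, at 50% of their change in bond order; under 40% counts as early and over 60% as late, so it is central; the per cent of the stretch measures something else, the place on the way.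

The shape of the path next. The blind forecast that the path would run in one stage holds: along the path the bonds change in one stage. Midway marks for the carbon-hydrogen pair at H9: H9-C9 has made half of its change by 53% of the stretch of the path in which the bonds change, and H9-C6 has made half of its change by 54% of that stretch. The same marks for the pair at H8: O8-H8 has made half of its change by 56% of that stretch, and H8-O5 has made half of its change by 56% of that stretch.

Do the bonds change together or one after the other? The blind forecast that H9-C9 would change before H8-O5 along the path stays open: the calculation does not settle it.

How high is the climb? The calculation gives a 31.6 kcal/mol barrier in electronic energy above the complex of the two partners at ωB97M-V/def2-TZVP//B3LYP-D3(BJ)/def2-SVP in the gas phase. On the geometry's own level it comes to a 27.1 kcal/mol barrier in electronic energy above the complex of the two partners at B3LYP-D3(BJ)/def2-SVP in the gas phase. The blind forecast of 32.0 kcal/mol for the barrier in electronic energy above the complex of the two partners at B3LYP-D3(BJ)/def2-SVP in the gas phase came out 4.9 kcal/mol too high.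

The point at 55% of the stretch of the path in which the bonds change is not the path's end: its energy stands 34.5 kcal/mol above the minimum at the product end of the path. Next comes a reaction energy of -7.4 kcal/mol in electronic energy between the minima at the two ends of the path at B3LYP-D3(BJ)/def2-SVP in the gas phase.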